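`C[CH2:8][O:6][CH:7](N)[N:4]=O`

The bonds of this step change in a ring of four atoms at the saddle point, C8, O6, C7 and N4, and the reaction as drawn is `C[CH2:8][O:6][CH:7](N)[N:4]=O>>N[CH:7]=[O:6].C[CH2:8][N:4]=O`. The steps of one class all share one pattern of changing bonds between the same elements; in this step a carbon-nitrogen bond forms, a carbon-nitrogen bond breaks, a carbon-oxygen bond breaks and a carbon-oxygen single bond becomes a double bond; the members are steps that start from one molecule, taken from two public data sets and computed anew. Of a structure only the changing bonds, and which of them have an atom in common, decide on membership; 10 non-hydrogen atoms is the largest member's size. The reactant is a single open-chain molecule built around C7. That carbon bears one hydrogen, an amino group, the oxygen O6 and the nitroso nitrogen N4. O6 links C7 to C8, the methylene carbon of an ethyl group, which carries two hydrogens and the methyl group. N4 bears, beyond C7, its double bond to the terminal nitroso oxygen. In the step, C8-O6 breaks and C7-N4 breaks. Two molecules result. Formamide, `N[CH:7]=[O:6]`, has C7-O6 as its new double bond, and C7 there bears the hydrogen, the amino group and O6. Nitrosoethane, `C[CH2:8][N:4]=O`, has C8-N4 as its new bond, and C8 now bears the nitroso nitrogen where it bore O6. One level throughout, B3LYP-D3(BJ)/def2-SVP, gas phase, geometries and harmonic frequencies included; in this class one molecule passes through the saddle point; each barrier is taken from the minimum at the reactant end of the path. The energy that vibrations keep at absolute zero, the zero-point energy, differs between starting point and saddle point: that difference is added to the electronic barrier. With zero-point energy the barrier of this step reads 47.3 kcal/mol, in electronic energy 49.7 kcal/mol: they differ by the correction, -2.4 kcal/mol. 123 steps of the class are counted: their median correction is -1.9 kcal/mol, and four of five run from -2.9 kcal/mol to -1.2 kcal/mol; this step's correction lies inside that range. For a further step of the class: its electronic barrier less 1.9 kcal/mol, margin 1.0 kcal/mol: enough in at least four of five counted steps. Checked on this step itself: 47.8 kcal/mol from the rule, 47.3 kcal/mol from the calculation, a distance of 0.5 kcal/mol, inside the margin.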